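`COC(=O)C[NH2+:9][BH3-:6].C/[CH:8]=[N:7]/C`

The bonds to be made are H9-N7 and H6-C8, and those to be broken are H9-N9 and B6-H6, in the reaction `COC(=O)C[NH2+:9][BH3-:6].C/[CH:8]=[N:7]/C>>COC(=O)C[NH:9][BH2:6].C[CH2:8][NH:7]C`. As drawn, from left to right, this step is a transfer of two hydrogens from an amine borane to an imine. In the amine borane, a methyl ester group stands on the methylene attached to N9. N9 carries a formal positive charge and bears H9, one unnamed hydrogen, that methylene and B6. B6 carries a formal negative charge and bears H6 and two unnamed hydrogens. The imine has a double bond between C8 and N7; C8 bears a methyl group and one hydrogen, and N7 bears a methyl group. In the same step, C8-N7 drops to a single bond. The new amine has the former H9 on N7 and the former H6 on C8, which is now a methylene within an ethyl group. In the other product, N9 bears one hydrogen, B6 bears two, and neither atom carries a formal charge. Gas phase, electronic energies, barriers from the separated molecules; the geometries come from B3LYP-D3(BJ)/def2-SVP. From B3LYP-D3(BJ)/def2-SVP to ωB97M-V/def2-TZVP this step's barrier goes from 6.3 kcal/mol to 14.3 kcal/mol: by +8.0 kcal/mol. For that change the class's median is +7.3 kcal/mol over 73 steps computed alike; eight of ten lie between +6.9 kcal/mol and +8.7 kcal/mol; this step lies inside that span. For a next step of this class computed alike, add the class's median to its barrier at B3LYP-D3(BJ)/def2-SVP and allow 1.4 kcal/mol either way for the barrier at ωB97M-V/def2-TZVP: in the class itself that held for eight of ten or more of the steps. With nothing added this step's barriers at B3LYP-D3(BJ)/def2-SVP and at ωB97M-V/def2-TZVP lie 8.0 kcal/mol apart; the sum with the median, 13.6 kcal/mol, is 0.7 kcal/mol off, within the allowance. This step is itself among the 73 steps counted.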